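I start with the drawing: `CC(=O)O[C@@H:4]1[C:5](=O)[CH:9]=[C:2]1c1ccccc1>>CC(=O)O/[CH:4]=[C:2](/c1ccccc1)[CH:9]=[C:5]=O`. The ring on the left has four members: C4, C5, C9 and C2. C4 carries the acetoxy group through its ester oxygen, plus one hydrogen. C5 is the ketone carbon, bonded to C4 and to C9. C9 carries one hydrogen. C2 carries the phenyl group and is double-bonded to C9. So the acetoxy group and the phenyl group sit on neighbouring ring atoms, and the ketone carbon sits next to the carbon with the acetoxy group.

Now I read the changes. C5-C4 breaks. That is the one bond lost, and the ring is open. C5-C9 rises to a double bond. C2-C4 rises to a double bond. C9-C2 drops to a single bond. On the right I have an open chain: the acetoxy group on C4, the phenyl group on C2, and C5 at the end with its oxygen.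

The step drawn here, read from left to right, is an electrocyclic ring opening of a cyclobutenone to a vinylketene.

I fix the geometries next. The saddle point and the minima on both sides were optimised at B3LYP-D3(BJ)/def2-SVP. Every other level here is a single point on those geometries. The level is B3LYP-D3(BJ)/def2-SVP in the gas phase and the energies are given in electronic energy, unless something else is named; a barrier is counted from the reactant at its lowest located minimum.

Two questions are open. What does going to each other level do to this barrier? And how high is the barrier at each level?

I take the shifts one level at a time. In electronic energy in the gas phase, the change from B3LYP-D3(BJ)/def2-SVP to M06-2X/6-311+G(d,p)//B3LYP-D3(BJ)/def2-SVP raises the barrier, counted from the reactant at its lowest located minimum, by 2.4 kcal/mol. I move to the next name on my list. In electronic energy in the gas phase, the change from B3LYP-D3(BJ)/def2-SVP to PBE0-D3(BJ)/def2-SVP//B3LYP-D3(BJ)/def2-SVP raises the barrier, counted from the reactant at its lowest located minimum, by 2.8 kcal/mol. I keep that name and change the basis set. In electronic energy in the gas phase, the change from B3LYP-D3(BJ)/def2-SVP to PBE0-D3(BJ)/def2-TZVP//B3LYP-D3(BJ)/def2-SVP raises the barrier, counted from the reactant at its lowest located minimum, by 1.5 kcal/mol. One level remains. In electronic energy in the gas phase, the change from B3LYP-D3(BJ)/def2-SVP to ωB97X-D/6-311+G(d,p)//B3LYP-D3(BJ)/def2-SVP raises the barrier, counted from the reactant at its lowest located minimum, by 4.3 kcal/mol.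

Now the barriers themselves, in the same order. On the geometries optimised at B3LYP-D3(BJ)/def2-SVP, the saddle point's and those of the minima on both sides, the barrier in electronic energy above the reactant at its lowest located minimum in the gas phase comes to 33.8 kcal/mol at B3LYP-D3(BJ)/def2-SVP, 36.2 kcal/mol at M06-2X/6-311+G(d,p), 36.6 kcal/mol at PBE0-D3(BJ)/def2-SVP, 35.3 kcal/mol at PBE0-D3(BJ)/def2-TZVP and 38.2 kcal/mol at ωB97X-D/6-311+G(d,p).

Now the reaction energies. What lies between the two sides at each level? I begin with a -2.0 kcal/mol reaction energy in electronic energy between the separate, relaxed molecules of the two sides at B3LYP-D3(BJ)/def2-SVP in the gas phase. Next I write down a -1.5 kcal/mol reaction energy in electronic energy between the separate, relaxed molecules of the two sides at M06-2X/6-311+G(d,p)//B3LYP-D3(BJ)/def2-SVP in the gas phase. The third entry is a 2.1 kcal/mol reaction energy in electronic energy between the separate, relaxed molecules of the two sides at PBE0-D3(BJ)/def2-SVP//B3LYP-D3(BJ)/def2-SVP in the gas phase. Then I have a 1.8 kcal/mol reaction energy in electronic energy between the separate, relaxed molecules of the two sides at PBE0-D3(BJ)/def2-TZVP//B3LYP-D3(BJ)/def2-SVP in the gas phase. My list closes with a 2.1 kcal/mol reaction energy in electronic energy between the separate, relaxed molecules of the two sides at ωB97X-D/6-311+G(d,p)//B3LYP-D3(BJ)/def2-SVP in the gas phase.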